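What sits on the reacting atoms? The step is `N#C[C:7]1=[CH:1][CH:5]=[CH:4]C1.CC(=O)[C:2]#[CH:8]>>CC(=O)[C:2]1=[CH:8][C@H:4]2C[C@:7]1(C#N)[CH:1]=[CH:5]2`. In `N#C[C:7]1=[CH:1][CH:5]=[CH:4]C1` the cyano group stands on C7, and C7 and C4 are the two ends of a conjugated run through C1 and C5, joined behind by the ring methylene. In `[CH:8]#[C:2]C(C)=O` the acetyl group stands on C2, and C8 carries a hydrogen alone. What must change? Two bonds form, C7-C2 and C4-C8. C1-C5 gains double-bond character, C7-C1 and C5-C4 each drop to a single bond, and C2-C8 goes from triple to double.

As drawn, from left to right, this step is a Diels-Alder reaction with an alkyne as the dienophile.

Turning an acyl group about its bond to the alkyne carbon can give more than one saddle point, and only one of them is given here, so its barrier is not shown to be the lowest; in a check of twelve reactions of ester and ketone alkynes (b3lyp-d3bj with def2-svp, three starts each, one group turned) two or three were found, the next about as high as the lowest on ten.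

What should such a step cost? The forecaster reasoned that the acetyl group on C2 should lower the alkyne's unoccupied orbital and speed the addition. It thought the cyano group on C7 would slightly worsen the orbital match. The forecaster thought the quaternary bridgehead at C7 would add a small cost. The forecaster reasoned that a ring locking the diene should keep C7 and C4 close. The forecaster expected a barrier a little above that of a plain cyclopentadiene with an activated alkyne. And the energy of the whole step? The forecaster reasoned that two new sigma bonds should more than repay the lost pi bonds. It thought the bicyclic cage and the lost conjugation would take back part of that gain.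

Before a number can mean anything, its terms must be fixed: here the level is ωB97M-V/def2-TZVP//B3LYP-D3(BJ)/def2-SVP in the gas phase, energies are told in electronic energy and a barrier is measured from the separated molecules, save where something else is named. How high, then, is the saddle point? The calculation gives an 18.9 kcal/mol barrier at ωB97M-V/def2-TZVP//B3LYP-D3(BJ)/def2-SVP in the gas phase, in electronic energy, above the separated molecules. The blind forecast of 17.0 kcal/mol for the barrier in electronic energy above the separated molecules at ωB97M-V/def2-TZVP//B3LYP-D3(BJ)/def2-SVP in the gas phase proved 1.9 kcal/mol too low, which counts as a hit.

Yet above what? The two partners also form a complex at the reactant end of the path, and that minimum is a starting point of its own. Counted that way, the saddle point carries a 25.2 kcal/mol barrier at ωB97M-V/def2-TZVP//B3LYP-D3(BJ)/def2-SVP in the gas phase, in electronic energy, above the complex of the two partners. How far apart do the two zeros lie at the level of the geometry? Counted from the complex of the two partners the barrier in electronic energy at B3LYP-D3(BJ)/def2-SVP in the gas phase is 8.9 kcal/mol higher than counted from the separated molecules. The depth of the complex is no sharp number here: in a double-zeta basis close partners borrow each other's basis functions, and that lowers both the complex and the transition state by a few kcal/mol against the separated molecules.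

What happens if the structures stay and only the method of the energy changes? Keeping the structures of the saddle point and of the minima on both sides as B3LYP-D3(BJ)/def2-SVP gave them, the barrier in electronic energy above the separated molecules in the gas phase is 10.8 kcal/mol at B3LYP-D3(BJ)/def2-SVP, 18.2 kcal/mol at M06-2X/def2-TZVP, 8.7 kcal/mol at PBE0-D3(BJ)/def2-SVP, 17.6 kcal/mol at ωB97X-D/6-311+G(d,p) and 18.9 kcal/mol at ωB97M-V/def2-TZVP. Set against the geometry's own level, from B3LYP-D3(BJ)/def2-SVP to M06-2X/def2-TZVP//B3LYP-D3(BJ)/def2-SVP the barrier, counted from the separated molecules, rises by 7.4 kcal/mol; both barriers are in electronic energy in the gas phase. Likewise, from B3LYP-D3(BJ)/def2-SVP to ωB97X-D/6-311+G(d,p)//B3LYP-D3(BJ)/def2-SVP the barrier, counted from the separated molecules, rises by 6.8 kcal/mol; both barriers are in electronic energy in the gas phase. In turn, from B3LYP-D3(BJ)/def2-SVP to PBE0-D3(BJ)/def2-SVP//B3LYP-D3(BJ)/def2-SVP the barrier, counted from the separated molecules, falls by 2.1 kcal/mol; both barriers are in electronic energy in the gas phase.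

What of a surrounding solvent? The barrier, counted from the separated molecules, moves by 0.0 kcal/mol on the way from the gas phase into a conductor-like polarizable continuum model of acetonitrile, at B3LYP-D3(BJ)/def2-SVP, in electronic energy: the two values count as about the same. A second model of that solvent offers a check: the barrier, counted from the separated molecules, moves by 0.2 kcal/mol on the way from the gas phase into the SMD (solvation model based on density) continuum model of acetonitrile, at B3LYP-D3(BJ)/def2-SVP, in electronic energy: the two values count as about the same. Turning to the other solvent, the barrier, counted from the separated molecules, moves by 0.2 kcal/mol on the way from the gas phase into a conductor-like polarizable continuum model of toluene, at B3LYP-D3(BJ)/def2-SVP, in electronic energy: the two values count as about the same. Its second model closes the set: the barrier, counted from the separated molecules, moves by 0.9 kcal/mol on the way from the gas phase into the SMD (solvation model based on density) continuum model of toluene, at B3LYP-D3(BJ)/def2-SVP, in electronic energy: the two values count as about the same.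

Where does the step lead? The step has a reaction energy of -35.5 kcal/mol at ωB97M-V/def2-TZVP//B3LYP-D3(BJ)/def2-SVP in the gas phase, in electronic energy, between the separate, relaxed molecules of the two sides. The blind forecast of -31.0 kcal/mol for the reaction energy in electronic energy between the separate, relaxed molecules of the two sides at ωB97M-V/def2-TZVP//B3LYP-D3(BJ)/def2-SVP in the gas phase proved 4.5 kcal/mol too high. The path has a reaction energy of -28.9 kcal/mol at ωB97M-V/def2-TZVP//B3LYP-D3(BJ)/def2-SVP in the gas phase, in electronic energy, between the minima at the two ends of the path. The calculation also has a reaction energy of -24.8 kcal/mol at B3LYP-D3(BJ)/def2-SVP in the gas phase, in electronic energy, between the minima at the two ends of the path.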